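One swap between the two structures: the formyl group of `COC(=O)[C@]12N=C[C@H](C[C@@]1(C)C=O)N=N2` is a hydroxymethyl group in `COC(=O)[C@@]12N=C[C@@H](C[C@]1(C)CO)N=N2`, and the rest of the bicyclic frame stays as drawn. Atom labels, on the formyl member: `COC(=O)[C@@:2]12[C@](C)(C=O)C[C@@H:4]([CH:6]=[N:3]1)[N:9]=[N:5]2>>COC(=O)[C:2]1=[N:3][CH:6]=[CH:4]C[C@@]1(C)C=O.[N:9]#[N:5]`.

Reading the left side of the arrow: C2 carries the ester group and is bonded to N3 and N5. C4 is bonded to N9 and C6. N9 and N5 share a double bond, and so do C6 and N3. Reading across the arrow: C2-N5 breaks, N9-C4 breaks, N9-N5 rises to a triple bond, and the two nitrogens leave as a nitrogen molecule. In the ring that remains, C2-N3 rises to a double bond, C6-N3 drops to a single bond, and C4-C6 rises to a double bond.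

Where does the swap sit? The varied group hangs on the quaternary ring carbon, which also bears a methyl group and is bonded to C2. That quaternary carbon neither gains nor loses a bond. The group therefore stands next to C2, an atom that loses a bond. C4 is two bonds from the quaternary carbon, through the ring methylene.

Open questions for later me. What does the swap do to the barrier? At the transition state, does C2-N5, the bond beside the group, look different between the members? Does N9-C4, at the other end of that methylene? And what happens at the end of the step?

Barrier now. For the energies, keep in mind: unless something else is named, an energy here is an electronic energy at ωB97M-V/def2-TZVP on geometries from B3LYP-D3(BJ)/def2-SVP in the gas phase, and a barrier is counted from the reactant at its lowest located minimum. The barrier in electronic energy above the reactant at its lowest located minimum at ωB97M-V/def2-TZVP//B3LYP-D3(BJ)/def2-SVP in the gas phase of the hydroxymethyl member and that of the formyl member lie 1.0 kcal/mol apart, which counts as about the same. Each member's own value goes into these notes too: the barrier in electronic energy above the reactant at its lowest located minimum at ωB97M-V/def2-TZVP//B3LYP-D3(BJ)/def2-SVP in the gas phase for the formyl member, 9.4 kcal/mol, and that for the hydroxymethyl member, 10.4 kcal/mol, are about the same.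

Next, the saddle points themselves. By bond order is meant the Wiberg bond order in the IAO basis, by charge the IAO charge, at B3LYP-D3(BJ)/def2-SVP. Both transition states carry the shape s-trans: the non-reacting carbonyl group on C2 has its oxygen on the side of its bond to C2 away from the forming double bond C2-N3. The transition state is early in both members. Bond by bond: C2-N5 beside the varied group comes up for inspection, then N9-C4, then the charges on C2, N5, N9 and C4. The two members are about the same in the share of its change in bond order that C2-N5 has made, the share of its change in bond order that N9-C4 has made, the charge on C2, the charge on N5, the charge on N9 and the charge on C4, all at the transition state.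

Now the end of the path, with the ring product and the nitrogen molecule apart. The reaction energy in electronic energy between the separate, relaxed molecules of the two sides at ωB97M-V/def2-TZVP//B3LYP-D3(BJ)/def2-SVP in the gas phase for the formyl member, -36.6 kcal/mol, and that for the hydroxymethyl member, -36.0 kcal/mol, are about the same.

One check remains: the same pair of barriers at the level used for the geometries. The barrier in electronic energy above the reactant at its lowest located minimum at B3LYP-D3(BJ)/def2-SVP in the gas phase for the formyl member, 5.7 kcal/mol, and that for the hydroxymethyl member, 6.3 kcal/mol, are about the same.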